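A: Look at the groups on the reacting atoms in this step: `C[C@]1(C2CC2)C[C@H:8]2[CH:6]=[N:2][C@:7]1(C)[N:5]=[N:9]2>>C[C@]1(C2CC2)C[CH:8]=[CH:6][N:2]=[C:7]1C.[N:9]#[N:5]`. C7 carries a methyl group and stands next to a quaternary carbon, which bears a second methyl group and a cyclopropyl group.

B: And the other end of the molecule?

A: C8 carries one hydrogen and stands next to a methylene carbon, and that methylene carbon links it to the quaternary carbon. C6 also carries one hydrogen, and N2 carries none.

B: How are the rings put together?

A: C7 and C8 are the two bridgeheads of a bicyclic cage. Three bridges of two atoms join them: N5 and N9 with their double bond, N2 and C6 with theirs, and the quaternary carbon with the methylene carbon. The ring through C7, N5, N9, C8, C6 and N2 has six members and holds both double bonds.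

B: Which bonds have to go?

A: C7-N5 and N9-C8 break. No new bond forms as drawn, so each of the other changes is one of bond order.

B: What becomes of the two nitrogens on that bridge?

A: They leave as dinitrogen, `[N:9]#[N:5]`, and N5-N9 rises to a triple bond.

B: And the ring left behind?

A: It is `C[C:7]1=[N:2][CH:6]=[CH:8]C[C@]1(C)C1CC1`, with six ring atoms: C7, N2, C6, C8, the methylene carbon and the quaternary carbon. C7-N2 rises to a double bond, C8-C6 rises to a double bond, and C6-N2 drops to a single bond.

B: Does the quaternary carbon take part?

A: None of its four bonds stands among those that change, and the cyclopropyl group is drawn intact on both sides. All the species are drawn neutral, with no formal charge anywhere.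

B: So how high is the saddle point between the cage and these two products?

A: Each number in a solvent rests on single points at the gas-phase geometries, in electronic energy at B3LYP-D3(BJ)/def2-SVP, and is set against the gas phase; the barrier is counted from the minimum at the reactant end of the path; up to 0.5 kcal/mol counts as about the same. The calculation gives this step a barrier of 6.9 kcal/mol in the gas phase.

B: For acetonitrile, the conductor-like model raises the barrier by 1.7 kcal/mol; SMD raises it by 2.1 kcal/mol.

A: For toluene, the conductor-like model raises the barrier by 0.9 kcal/mol; SMD raises it by 1.0 kcal/mol.

B: Acetonitrile leaves the barrier 0.8 kcal/mol above where toluene leaves it, both in the conductor-like model.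

A: By charge is meant the IAO charge.

B: The labelled atoms as drawn are the bridgeheads C7 and C8, then C6 and N2 of one bridge and N5 and N9 of another; at them C7-N5 and N9-C8 break, C7-N2 and C8-C6 rise to double bonds, N5-N9 rises to a triple bond, and C6-N2 drops to a single bond.

A: The labelled atoms bear about as much charge, whatever its sign, at the transition state as at the reactant end of the path. In every 100 steps computed alike whose labelled atoms bear about as much charge, signs aside, at the transition state, acetonitrile in the conductor-like model lowers the barrier in 55, raises it in 12 and leaves it about the same in 33: this step belongs to the 12 with the higher barrier; in SMD acetonitrile raises this step's barrier.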